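`C[C:2]#[CH:1].C1CCC([S:4][OH:7])C1>>C[C:2](=[CH2:1])[S@:4](C1CCCC1)=[O:7]`

`C[C:2]#[CH:1].C[S:4][OH:7]>>C[C:2](=[CH2:1])[S@:4](C)=[O:7]`

Taken from left to right as drawn, the one reaction is a syn addition of a sulfenic acid to an alkyne over five centres, giving the vinyl sulfoxide and so is the other.

The one change between the two reactions is the group on S4: a cyclopentyl ring in the cyclopentyl member, a methyl group in the methyl member. Everything else in these notes on the drawings goes for both. Left-hand side: two molecules. One is the alkyne, with its triple bond C1-C2 at the chain end and C1 as the terminal carbon. The other is the sulfenic acid, where S4 carries the group and O7, and O7 carries H7. Right-hand side: one molecule, the vinyl sulfoxide. New on the right are two bonds: C1-H7 forms, and C2-S4 forms. One bond is gone: O7-H7 breaks. C1-C2 is drawn triple on the left and double on the right, and C1 is now a methylene end. The sulfur-oxygen bond is drawn single on the left and double on the right. Now the group's position. No bond inside it changes, and its bond to S4 stays on both sides. It sits directly on S4, an atom whose bonds change: the neighbours of S4 are the group and O7 on the left, and the group, O7 and C2 on the right.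

For both members the reaction energy is taken between the separate, relaxed molecules of the two sides, right-hand side less left-hand side; only the medium changes; the reaction energies stay electronic and at B3LYP-D3(BJ)/def2-SVP; in the solvent model no structure is relaxed again: reactants and products stand as optimised in the gas phase; lower means further towards the negative; at 1.0 kcal/mol or less apart, two reaction energies are too close to call. Taken in the gas phase, the reaction energy is -27.5 kcal/mol in the cyclopentyl member's case and -25.2 kcal/mol in the methyl member's; the difference comes to 2.3 kcal/mol, and the lower value belongs to the cyclopentyl member. In a conductor-like polarizable continuum model of acetonitrile the reaction energy of the cyclopentyl member is -26.6 kcal/mol and that of the methyl member -24.7 kcal/mol; the two differ by 1.9 kcal/mol, with the cyclopentyl member the lower. On paper, the methyl member's reaction forwards and the cyclopentyl member's backwards add up to an exchange, whose energy is the methyl member's reaction energy less the cyclopentyl member's. On going from the gas phase to the conductor-like model of acetonitrile the reaction energy of the cyclopentyl member shifts by +0.9 kcal/mol, the one of the methyl member by +0.5 kcal/mol; the difference between the two changes by 0.4 kcal/mol, from +2.3 kcal/mol to +1.9 kcal/mol. From 172 reactions of this class 217 pairs were formed and counted: this change of medium shifts a reaction energy by 0.7 kcal/mol and the difference within a pair by 0.5 kcal/mol, median sizes; in eight pairs out of ten the difference changes by at most 0.9 kcal/mol; of 144 pairs with a lower member in the gas phase, that member is still the lower in the conductor-like model of acetonitrile in 133, the other one in none, and the call is too close in 11; that count includes this pair. Looking ahead to the next pair of this class, the difference in the conductor-like model of acetonitrile can be put equal to the one in the gas phase, a rule that is off by 0.9 kcal/mol or less eight times out of ten; the ranking is kept in 133 of 144 ranked pairs; the 0.5 kcal/mol of a difference compares with 0.7 kcal/mol for a reaction energy on its own: larger, though not double; the accuracy of the continuum model is not what these counts test. Carried over unchanged, this pair's difference would be off by 0.4 kcal/mol, within the 0.9 kcal/mol allowed; the ranking is the same both times: the cyclopentyl member lies lower in the gas phase and in the conductor-like model of acetonitrile.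

How often such an estimate holds was counted on some computed cases of the class; for further cases it may hold less often.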